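Let us stand at the board and look at what sits around the reacting atoms in `C[C:5](=O)[O:9][N-:7][C:2](=[O:8])[CH2:1]C1CC1>>C[C:5](=O)[O-:9].C1CC1[CH2:1][N:7]=[C:2]=[O:8]`. N7 carries the formal negative charge and has two neighbours. On one side is O9, which links N7 to C5, the carbonyl carbon of an acetyl group. On the other side is C2, a carbonyl carbon with O8 on it. C2 also holds the methylene carbon C1, and C1 carries a cyclopropane ring. That ring has three carbons.

As drawn, from left to right, this step is a Lossen rearrangement of an O-acyl hydroxamate anion to an isocyanate and a carboxylate ion.

Reading across the arrow, we see that C1-N7 forms, C1-C2 breaks and N7-O9 breaks. C2-N7 rises to a double bond. So C1 moves from C2 over to N7, and O9 leaves with C5 as the carboxylate ion.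

What would someone with only these structures say? The forecaster expected the products to lie well below the reactant. It reasoned that a weak nitrogen-oxygen bond would give way. The forecaster thought that the neutral isocyanate would be very stable. It reasoned that the polar continuum would stabilise the carboxylate ion well. It expected the exchange of C1-C2 for C1-N7 to release energy as well.

On the climb, the forecaster reasoned that the cyclopropane ring could lend some electron density to C1. It expected that help to ease the migration only a little. It also expected the partial cleavage of C1-C2 and N7-O9 to cost energy. The forecaster reasoned that the anion would give up some delocalization on the way to the saddle point.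

How high is that saddle point, then? We need a convention for the answer. Unless something else is named, an energy here is an electronic energy at ωB97M-V/def2-TZVP on geometries from B3LYP-D3(BJ)/ma-def2-SVP (with p functions on hydrogen) in a conductor-like polarizable continuum model of water, and a barrier is counted from the reactant at its lowest located minimum; the geometries were optimised in that medium too.

The calculation finds a 29.2 kcal/mol barrier in electronic energy above the reactant at its lowest located minimum at ωB97M-V/def2-TZVP//B3LYP-D3(BJ)/ma-def2-SVP (with p functions on hydrogen) in a conductor-like polarizable continuum model of water.

The blind forecast of 24.0 kcal/mol for the barrier in electronic energy above the reactant at its lowest located minimum at ωB97M-V/def2-TZVP//B3LYP-D3(BJ)/ma-def2-SVP (with p functions on hydrogen) in a conductor-like polarizable continuum model of water was 5.2 kcal/mol too low.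

What does each kind of energy do to this number? We begin our walk with the zero-point term, where going from electronic energy to electronic energy with zero-point energy at B3LYP-D3(BJ)/ma-def2-SVP (with p functions on hydrogen) in a conductor-like polarizable continuum model of water lowers the barrier, counted from the reactant at its lowest located minimum, by 2.8 kcal/mol. On the board we write a 26.4 kcal/mol barrier in electronic energy with zero-point energy above the reactant at its lowest located minimum at ωB97M-V/def2-TZVP//B3LYP-D3(BJ)/ma-def2-SVP (with p functions on hydrogen) in a conductor-like polarizable continuum model of water.

Enthalpy is the next kind we take up, and going from electronic energy to enthalpy at B3LYP-D3(BJ)/ma-def2-SVP (with p functions on hydrogen) in a conductor-like polarizable continuum model of water lowers the barrier, counted from the reactant at its lowest located minimum, by 2.2 kcal/mol. Beside it we write a 27.0 kcal/mol barrier in enthalpy above the reactant at its lowest located minimum at ωB97M-V/def2-TZVP//B3LYP-D3(BJ)/ma-def2-SVP (with p functions on hydrogen) in a conductor-like polarizable continuum model of water.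

For free energy we stay harmonic to begin with, and going from electronic energy to free energy (harmonic, 1 atm) at B3LYP-D3(BJ)/ma-def2-SVP (with p functions on hydrogen) in a conductor-like polarizable continuum model of water lowers the barrier, counted from the reactant at its lowest located minimum, by 4.1 kcal/mol. The board then carries a 25.1 kcal/mol barrier in free energy (harmonic, 1 atm) above the reactant at its lowest located minimum at ωB97M-V/def2-TZVP//B3LYP-D3(BJ)/ma-def2-SVP (with p functions on hydrogen) in a conductor-like polarizable continuum model of water.

The low modes get their own treatment next, and going from electronic energy to free energy (low modes after Grimme, 1 atm) at B3LYP-D3(BJ)/ma-def2-SVP (with p functions on hydrogen) in a conductor-like polarizable continuum model of water lowers the barrier, counted from the reactant at its lowest located minimum, by 3.7 kcal/mol. That treatment brings us to a 25.5 kcal/mol barrier in free energy (low modes after Grimme, 1 atm) above the reactant at its lowest located minimum at ωB97M-V/def2-TZVP//B3LYP-D3(BJ)/ma-def2-SVP (with p functions on hydrogen) in a conductor-like polarizable continuum model of water.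

The standard state says at which reference pressure or concentration the free energy of a dissolved species is counted. For the molar state, the harmonic treatment gives a 25.1 kcal/mol barrier in free energy (harmonic, 1 M) above the reactant at its lowest located minimum at ωB97M-V/def2-TZVP//B3LYP-D3(BJ)/ma-def2-SVP (with p functions on hydrogen) in a conductor-like polarizable continuum model of water. The low-mode treatment gives a 25.5 kcal/mol barrier in free energy (low modes after Grimme, 1 M) above the reactant at its lowest located minimum at ωB97M-V/def2-TZVP//B3LYP-D3(BJ)/ma-def2-SVP (with p functions on hydrogen) in a conductor-like polarizable continuum model of water.

Where does the step lead? We find a -34.6 kcal/mol reaction energy in electronic energy between the minima at the two ends of the path at B3LYP-D3(BJ)/ma-def2-SVP (with p functions on hydrogen) in a conductor-like polarizable continuum model of water. We also have a -29.7 kcal/mol reaction energy in electronic energy between the minima at the two ends of the path at ωB97M-V/def2-TZVP//B3LYP-D3(BJ)/ma-def2-SVP (with p functions on hydrogen) in a conductor-like polarizable continuum model of water. We end with a -25.9 kcal/mol reaction energy in electronic energy between the separate, relaxed molecules of the two sides at ωB97M-V/def2-TZVP//B3LYP-D3(BJ)/ma-def2-SVP (with p functions on hydrogen) in a conductor-like polarizable continuum model of water.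

The blind forecast of -30.0 kcal/mol for the reaction energy in electronic energy between the separate, relaxed molecules of the two sides at ωB97M-V/def2-TZVP//B3LYP-D3(BJ)/ma-def2-SVP (with p functions on hydrogen) in a conductor-like polarizable continuum model of water was 4.1 kcal/mol too low.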